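The bonds to make and break stand in this drawing: `O=[C:6]=[CH2:2].CC[CH2:5][NH2:1]>>O=[CH:6][CH3:2].[H]/[N:1]=[CH:5]/CC`. Two carbon-hydrogen bonds form, a carbon-hydrogen bond breaks, a hydrogen-nitrogen bond breaks, a carbon-nitrogen single bond becomes a double bond and a carbon-carbon double bond becomes a single bond: this step and the other members of its class, steps that start from two molecules, taken from a public data set and computed anew, share this pattern of bonds. For the class it counts which bonds change and which of them share an atom, nothing else in the molecules; no member has more than 10 non-hydrogen atoms. C6-H5 and C2-H1 are the bonds to make, C5-H5 and N1-H1 the bonds to break. On the left stands ketene, a chain of three heavy atoms: the methylene end C2, the middle carbon C6 and an oxygen, with a double bond at each link. Beside it stands propylamine. Its nitrogen N1 carries two hydrogens, one of them H1, and is joined to C5. C5 carries H5, a second hydrogen and an ethyl group. C5-N1 rises to a double bond, and C2-C6 drops to a single bond. At the saddle point the reacting atoms C2, C6, H5, C5, N1 and H1 form a ring of six atoms. New in the products are a methyl group at C2, which now bears the former H1, and an aldehyde carbon C6, which bears the former H5, C2 and the oxygen: that molecule is acetaldehyde. The other product is an imine: N1 bears one hydrogen and a double bond to C5, and C5 bears one hydrogen and the ethyl group. In this class two molecules meet at the saddle point; its barriers here are measured from the separated molecules, at B3LYP-D3(BJ)/def2-SVP, gas phase, on that level's own geometries and harmonic frequencies. The energy that vibrations keep at absolute zero, the zero-point energy, differs between starting point and saddle point: that difference is added to the electronic barrier. With zero-point energy the barrier of this step reads 36.3 kcal/mol, in electronic energy 37.2 kcal/mol: they differ by the correction, -0.9 kcal/mol. Counted over 51 of the class's steps, the correction has a median of -3.2 kcal/mol; the middle four fifths reach from -3.7 kcal/mol to -2.8 kcal/mol; the step told here lies over that range. With only the electronic barrier of a further step in hand: take off 3.2 kcal/mol, keep 0.5 kcal/mol as margin; at least four of five counted steps lay inside. What the median correction gives here, 34.0 kcal/mol, misses the computed 36.3 kcal/mol by 2.3 kcal/mol: outside the margin. This step's electronic barrier is better taken from ωB97M-V/def2-TZVP, which on the same geometries gives 49.0 kcal/mol.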